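In `C[C:9]#[N+:6][N-:7][C:1](c1ccc(F)cc1)=[CH2:5]>>C[C:9]1=[N:6][N:7]=[C:1](c2ccc(F)cc2)[CH2:5]1`, which bonds have to be made and broken, starting with C9-C5?

The step drawn here, read from left to right, is a 1,5-electrocyclisation of an N-vinyl nitrile imine.

Start with the one bond that is made outright: C9-C5 forms, and it joins the two ends of the open chain. Nothing is broken outright here, and the remaining changes you can read off the drawing are changes of bond order. C9-N6 is drawn as a triple bond in the reactant and as a double bond in the product. C1-C5 drops to a single bond. N7-C1 rises to a double bond.

Now look at what sits at each reacting atom in the reactant. Read along the chain, the five atoms run C9, N6, N7, C1, C5, with C9 and C5 as its ends. C9 carries a methyl group and its triple bond to N6. N6 bears the formal positive charge and stands between C9 and N7. N7 bears the formal negative charge and links N6 to C1. C1 carries a para-fluorophenyl group, with the fluorine on the ring carbon opposite the one attached to C1. C5 is a methylene end with two hydrogens, bonded to C1 alone.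

What is new in the product is a five-membered ring of C9, N6, N7, C1 and C5, closed by C9-C5. The methylene carbon C5 now stands in that ring between C1 and C9, and N6 and N7 bear no formal charge.

On geometries from B3LYP-D3(BJ)/def2-SVP throughout: electronic energies in the gas phase, with barriers from the reactant at its lowest located minimum. From B3LYP-D3(BJ)/def2-SVP to ωB97M-V/def2-TZVP this step's barrier goes from 16.8 kcal/mol to 13.8 kcal/mol: by -3.0 kcal/mol. Of its class 52 steps are computed alike: for them that move has a median of -3.2 kcal/mol, and eight of ten lie between -4.3 kcal/mol and -2.9 kcal/mol: this step lies inside that span. Add the class's median to a barrier at B3LYP-D3(BJ)/def2-SVP: in eight of ten or more of these steps the sum lay within 1.1 kcal/mol of the barrier at ωB97M-V/def2-TZVP; on a next step of the class allow for as much. This step's own sum, 13.6 kcal/mol, misses its barrier at ωB97M-V/def2-TZVP by 0.2 kcal/mol: within the allowance; taken as it is, the barrier at B3LYP-D3(BJ)/def2-SVP misses that at ωB97M-V/def2-TZVP by 3.0 kcal/mol; this step is itself among the 52 steps counted.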